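What can be read off the drawing, before any number? The reaction is `C(=O)(NCCC(O)=O)/[CH:5]=[CH:4]/C(N)=O.C1[CH:8]=[CH:2][CH:7]=[CH:1]1.FC(F)(F)c1cc(C(F)(F)F)cc(NC(=S)NC2CCCCC2)c1>>O=C(CCNC(=O)[C@H:5]1[C@@H:4]([C@H:1]2[CH:7]=[CH:2][C@@H:8]1C2)C(=O)N)O.FC(c1cc(NC(=S)NC2CCCCC2)cc(c1)C(F)(F)F)(F)F`. The drawing shows a Diels-Alder reaction of an unsaturated carbonyl compound with a thiourea beside it. In the substrate, C4 carries the primary amide and C5 carries the secondary amide, whose nitrogen bears a chain ending in a carboxylic acid. The C4-C5 double bond is drawn trans. In the cyclopentadiene, C1 and C8 both flank the ring's methylene carbon, and C7 and C2 lie between them on the other side. The aryl cyclohexyl thiourea, with two trifluoromethyl groups on its aryl ring, is drawn unchanged on both sides.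

Which bonds must change? C4-C1 forms and C5-C8 forms. C4-C5, C1-C7 and C2-C8 each drop to a single bond, and C7-C2 turns into a double bond.

What could be foreseen from this? The forecaster was shown the structures, the changing bonds, the method and the questions, and no number. It reasoned that amide carbonyls would be weaker acceptors than ester or ketone carbonyls. The forecaster thought that two of them on the trans alkene would still give moderate activation. It thought that the trifluoromethyl groups would make the thiourea acidic, and it expected the thiourea to add to this activation. The forecaster assumed that in the gas phase the attraction within the associated partners would largely be retained at the transition state. It expected a barrier a little below that of an uncatalysed amide dienophile.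

The forecaster judged the secondary amide carbonyl to be the more basic and expected the thiourea to sit there. Polarizing that carbonyl should make C4 the more electrophilic position. The forecaster inferred that C4-C1 should be shorter than C5-C8 in the transition structure. The primary amide on C4 should partly counteract this polarization, so the difference should be moderate. OrbMol v2 (a neural network potential) yielded energies and geometries. The potential was trained to match ωB97M-V/def2-TZVPD. Geometries and energies both include a correction from a small network trained on related steps at the potential's target DFT level.

How long are the forming bonds at the saddle point? The optimised structure has C4-C1 of length 2.11 Å and C5-C8 at 2.28 Å in the transition structure. The guess of 2.14 Å for C4-C1 turned out 0.03 Å too long. The guess of 2.38 Å for C5-C8 proved 0.10 Å too long. Set beside these stand a C4-C1 distance of 1.57 Å at the product end of the path and a C5-C8 distance of 1.57 Å at the path's product end.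

How much bonding do those distances carry? The bond orders are Wiberg's, from GFN2-xTB. The saddle point shows a C4-C1 bond order of 0.37 in the transition structure and a C5-C8 bond order of 0.29. What of the bonds of the drawn double-bond framework? The substrate's alkene bond comes with a C4-C5 bond order of 1.44. The ring of the cyclopentadiene has a C1-C7 bond order of 1.42, a C7-C2 bond order of 1.41 and a C2-C8 bond order of 1.47.

How large is the barrier? Barriers are counted from the minimum at the start of the path, in gas-phase electronic energy; in that minimum the molecules form one complex. The step faces a barrier that comes to 16.8 kcal/mol. The blind forecast of 16.0 kcal/mol for the barrier ended up 0.8 kcal/mol too low. And the balance of the step? The calculation closes it with a -28.5 kcal/mol reaction energy from start to end of the path, the products lying together as one complex. Just one starting conformer and arrangement of the partners was followed. A hydrogen bond that is not drawn joins a hydrogen on nitrogen of the aryl cyclohexyl thiourea to a carbonyl oxygen (two bonds from C5) at all three points.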